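We begin at the reactant end of the path, with two partners on the whiteboard and every bond still as drawn: `[OH-:9]` and `C[N+:5](C)(C)[CH3:4]`. Let us write the whole step out, with its labels: `[OH-:9].C[N+:5](C)(C)[CH3:4]>>[OH:9][CH3:4].C[N:5](C)C`. The step drawn here, read from left to right, is a bimolecular nucleophilic substitution at an onium salt by an anion.

Now we read the labels slowly. O9 stands alone with its one hydrogen and carries the formal negative charge of the anion. N5 carries the formal positive charge and holds four methyl groups, and the carbon of one of them is labelled C4. On the right of the arrow we find O9 bonded to C4 in `[OH:9][CH3:4]`, and N5 with its three remaining methyl groups in `C[N:5](C)C`. Both species on that side are neutral as drawn. So O9-C4 forms and C4-N5 breaks. C4 has four neighbours on each side of the arrow: three hydrogens and N5 on the left, the same three hydrogens and O9 on the right. The hydrogen on O9 stays on O9, and the three other methyl groups stay on N5.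

Before we put any energy on the board, we fix our terms. Unless the sentence names something else, read every energy as electronic energy at B3LYP-D3(BJ)/ma-def2-SVP (with p functions on hydrogen) in a conductor-like polarizable continuum model of acetonitrile and every barrier as measured from the complex of the two partners; the geometries were optimised in that medium too. Bond orders are Wiberg bond orders in the IAO basis.

Our eye now goes to the two bonds at C4, namely O9-C4 and C4-N5. 26% into the stretch of the path in which the bonds change, the electronic energy at B3LYP-D3(BJ)/ma-def2-SVP (with p functions on hydrogen) in a conductor-like polarizable continuum model of acetonitrile stands at 15.4 kcal/mol above the complex of the two partners; O9-C4 is 2.23 Å long (bond order 0.18), C4-N5 is 1.74 Å long (0.72).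

Where does the transition state lie? The transition state comes at 46% of the stretch of the path in which the bonds change. Judged by how far the bond changes have come at the transition state, 45% on average (under 40% early, over 60% late), the transition state is central; the per cent of the stretch says where it lies on the way, which is another measure.

And how high does the transition state stand? The calculation gives a 20.8 kcal/mol barrier above the complex of the two partners, in electronic energy at B3LYP-D3(BJ)/ma-def2-SVP (with p functions on hydrogen) in a conductor-like polarizable continuum model of acetonitrile. Right beside it we write an 18.3 kcal/mol barrier above the complex of the two partners, in electronic energy at ωB97M-V/def2-TZVP//B3LYP-D3(BJ)/ma-def2-SVP (with p functions on hydrogen) in a conductor-like polarizable continuum model of acetonitrile.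

On the product side of the transition state, we return to C4 and look again at O9-C4 and C4-N5. 73% into the stretch of the path in which the bonds change, the electronic energy at B3LYP-D3(BJ)/ma-def2-SVP (with p functions on hydrogen) in a conductor-like polarizable continuum model of acetonitrile stands at 10.8 kcal/mol above the complex of the two partners; O9-C4 is 1.75 Å long (bond order 0.72), C4-N5 is 2.20 Å long (0.18).

The path goes on beyond the point at 73% of that stretch: the energy there is still 25.9 kcal/mol above the minimum at the product end of the path. The step has a reaction energy of -15.1 kcal/mol between the minima at the two ends of the path, in electronic energy at B3LYP-D3(BJ)/ma-def2-SVP (with p functions on hydrogen) in a conductor-like polarizable continuum model of acetonitrile.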